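Which bonds change when this bicyclic adduct gives off carbon dioxide, and how high is the barrier? Take the drawing first, and look at the groups on and next to the reacting atoms: `O=[C:1]1[C@@H:2]2[CH:11]=[C:4](C(F)(F)F)[C@H:3]([O:9]1)[CH:5]=[C:10]2c1cccs1>>O=[C:1]=[O:9].FC(F)(F)[c:4]1[cH:11][cH:2][c:10](-c2cccs2)[cH:5][cH:3]1`. As drawn, from left to right, this step is a retro-Diels-Alder loss of carbon dioxide from the bicyclic adduct of a 2-pyrone and an alkyne.

The reacting atoms C2 and C3 are the bridgeheads, and each carries one hydrogen. C2 is joined to the carbonyl carbon C1, and C3 to the ring oxygen O9. C1 and O9 are bonded to each other and make up the ester bridge. The other two bridges are carbon-carbon double bonds. One runs from C3 through C4, which bears the trifluoromethyl group, to C11, which carries a hydrogen and is joined to C2. The other runs from C2 through C10, which bears the thienyl group, to C5, which carries a hydrogen and is joined to C3.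

Now the changes. C2-C1 and C3-O9 break, and the ester bridge leaves as carbon dioxide, `O=[C:1]=[O:9]`. In it O9-C1 rises to a double bond, and C1 now bears two doubly bonded oxygens. The six carbons left form the new benzene ring of `FC(F)(F)[c:4]1[cH:11][cH:2][c:10](-c2cccs2)[cH:5][cH:3]1`. C2-C11, C2-C10, C4-C3 and C3-C5 gain double-bond character, and the drawn double bonds C11-C4 and C10-C5 become bonds of that ring. C2 and C3 are now ring carbons with one hydrogen each, and the trifluoromethyl and thienyl groups stand para to each other.

Both barriers count from the reactant at its lowest located minimum, at B3LYP-D3(BJ)/def2-SVP in the gas phase, with geometries and harmonic frequencies of that level; in this class one molecule passes through the saddle point. Zero-point energy is what a molecule's vibrations keep at absolute zero; a barrier takes in its change from starting point to saddle point. With zero-point energy the barrier of this step reads 12.4 kcal/mol, in electronic energy 14.2 kcal/mol: they differ by the correction, -1.8 kcal/mol. Counted over 356 of the class's steps, the correction has a median of -1.7 kcal/mol; the middle four fifths reach from -1.9 kcal/mol to -1.5 kcal/mol; the step told here lies inside that range. Taking 1.7 kcal/mol off the electronic barrier of each of these steps gave the one with zero-point energy to within 0.2 kcal/mol in at least four cases in five: the margin to keep. Here: 14.2 kcal/mol less 1.7 kcal/mol leaves 12.5 kcal/mol, against 12.4 kcal/mol computed: 0.1 kcal/mol apart, inside the margin.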